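`Cl/[CH:2]=[CH:9]/[CH:4]=[O:7].CCO[CH:6]=[C:8](C)C`

I start with the ring in which the bonds change. Six atoms make it: C2, C9, C4, O7, C6 and C8. Now the reaction as drawn: `Cl/[CH:2]=[CH:9]/[CH:4]=[O:7].CCO[CH:6]=[C:8](C)C>>CCO[C@H:6]1[O:7][CH:4]=[CH:9][C@@H:2](Cl)[C:8]1(C)C`. The step drawn here, read from left to right, is a hetero-Diels-Alder reaction of a heterodiene with an alkene.

I read the left side. In `[O:7]=[CH:4]/[CH:9]=[CH:2]/Cl` the chain runs C2, C9, C4, O7. C2 carries the chlorine. C2-C9 is drawn double. C9-C4 is drawn single. C4-O7 is drawn double, so C4 is an aldehyde carbon and O7 its oxygen. In `CCO[CH:6]=[C:8](C)C` I have two atoms to watch. C6 carries the ethoxy group and one hydrogen. C8 carries two methyl groups. C8-C6 is drawn double.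

Now the right side. `CCO[C@H:6]1[O:7][CH:4]=[CH:9][C@@H:2](Cl)[C:8]1(C)C` has a ring of six atoms, with one oxygen in it. Two bonds form: C2-C8 and O7-C6. C2-C9 drops to a single bond. C4-O7 drops to a single bond. C8-C6 drops to a single bond. C9-C4 rises to a double bond. C8 now stands between C2 and C6, with both methyl groups still on it. The path I follow is endo, with ethoxy as the reference group.

Two things remain open for me: where the transition state lies on the path, and whether the two new bonds change together or one after the other. The drawing alone settles neither. I need the calculation now.

I fix the terms. What follows is electronic energy at B3LYP-D3(BJ)/def2-SVP in the gas phase, with each barrier counted from the complex of the two partners, wherever nothing else is named. The charges are IAO charges and the bond orders are of Wiberg's kind, in the IAO basis.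

I go to C2-C8 and O7-C6 on the way up. Once 23% of the stretch of the path in which the bonds change lies behind, the electronic energy at B3LYP-D3(BJ)/def2-SVP in the gas phase has come to 15.4 kcal/mol above the complex of the two partners; C2-C8 measures 2.31 Å (bond order 0.22), O7-C6 measures 2.42 Å (0.09).

Do these two bonds change together or one after the other? Along the path C2-C8 changes before O7-C6. I pin that down bond by bond. C2-C8 reaches half of its change at 42% of the stretch of the path in which the bonds change, and O7-C6 reaches half of its change at 66% of that stretch.

Where does the transition state lie? The transition state comes at 43% of that stretch. The height of that saddle point is next. The calculation gives a barrier that comes to 19.7 kcal/mol in electronic energy above the complex of the two partners at B3LYP-D3(BJ)/def2-SVP in the gas phase. Right beside it stands a barrier that comes to 23.0 kcal/mol in electronic energy above the complex of the two partners at ωB97M-V/def2-TZVP//B3LYP-D3(BJ)/def2-SVP in the gas phase.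

How far have the two forming bonds come at that saddle point? The two forming bonds have made 38% of their change in bond order at the transition state, on average: by that measure (under 40% early, over 60% late) it is early; where it lies on the way, in per cent of the stretch, is another measure. Which of the two has come further? C2-C8 is further along than O7-C6 at the transition state. I note one thing about the profile. The path has a single stage.

I turn again to C2-C8 and O7-C6. Once 98% of the stretch of the path in which the bonds change lies behind, the electronic energy at B3LYP-D3(BJ)/def2-SVP in the gas phase has come to 8.0 kcal/mol below the complex of the two partners; C2-C8 measures 1.56 Å (bond order 0.95), O7-C6 measures 1.60 Å (0.80). From the point at 98% of that stretch the energy has 17.4 kcal/mol yet to fall to the minimum at the product end of the path. For the whole step I note a reaction energy that comes to -25.4 kcal/mol in electronic energy between the minima at the two ends of the path at B3LYP-D3(BJ)/def2-SVP in the gas phase.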